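Start at the reactant, `[H]/N=[C:8](/C)[NH:5]/[C:9](N)=[N:1]/C`, with every bond still as drawn. C8 is the carbon of the small amidine unit: it carries a methyl group, an imine nitrogen with its hydrogen, and a single bond to N5. N5 bears one hydrogen and is bonded on its other side to C9. C9 in turn holds an amino group and a double bond to N1, the nitrogen with the methyl group. The chain that matters runs C8, N5, C9, N1.

The product is `[H]/N=[C:8](/C)[N:1](C)/[C:9](N)=[N:5]/[H]`. Here C8 is attached to N1, which keeps its methyl group, and N5 is left as an imine nitrogen on C9 with its hydrogen. Reading one drawing against the other, C8-N1 forms and N5-C8 breaks. N5-C9 rises to a double bond, and C9-N1 drops to a single bond. The amidine carbon simply moves from one nitrogen of C9 to the other, and the reacting atoms C8, N5, C9 and N1 form a ring of four atoms at the transition state.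

That leaves questions which the drawings cannot settle. How high is the climb for such a shift? Where on the way does the top lie? Does C8 let go of N5 and then pick up N1, or do the two events go hand in hand?

Two conventions are needed for what comes next: what follows is electronic energy at B3LYP-D3(BJ)/def2-SVP in the gas phase wherever nothing else is named, with each barrier counted from the minimum at the reactant end of the path; and the charges are IAO charges and the bond orders are of Wiberg's kind, in the IAO basis.

The thing to watch along the way is C8 and its two nitrogen neighbours, the old one and the new one. In the middle of the journey, at 49% of the stretch of the path in which the bonds change the electronic energy at B3LYP-D3(BJ)/def2-SVP in the gas phase is 29.8 kcal/mol above the minimum at the reactant end of the path, with C8-N1 at 2.09 Å (bond order 0.15), N5-C8 at 1.52 Å (0.89).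

Next, the top itself. According to the calculation, the transition state lies at 72% of the stretch of the path in which the bonds change. The climb to it comes out as a barrier of 44.5 kcal/mol in electronic energy above the minimum at the reactant end of the path at B3LYP-D3(BJ)/def2-SVP in the gas phase. A single-point check on the same geometries returns a barrier of 44.4 kcal/mol in electronic energy above the minimum at the reactant end of the path at ωB97M-V/def2-TZVP//B3LYP-D3(BJ)/def2-SVP in the gas phase.

As for the sequence of making and breaking, along the path C8-N1 and N5-C8 change together.

What remains is to look at the same two distances from C8 once the top has been passed and the product end is close. There, at 99% of the stretch of the path in which the bonds change the electronic energy at B3LYP-D3(BJ)/def2-SVP in the gas phase is 20.2 kcal/mol above the minimum at the reactant end of the path, with C8-N1 at 1.51 Å (bond order 0.89), N5-C8 at 2.24 Å (0.07).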